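Here is today's case, written out on the board: `C[O:7][CH2:4]C.N[C:2]#[C:9]O>>C[O:7]/[C:2](N)=[C:9](/O)[CH2:4]C`. The forecaster thought at once of a four-center insertion of the triple bond into the carbon-oxygen bond of the ether. Before you follow that thought, get the drawing straight. Partner A is `C[CH2:4][O:7]C`, which bears C4 and O7, and partner B is `N[C:2]#[C:9]O`, which bears C2 and C9. In partner A, O7 carries a methyl group on one side and C4, the methylene end of an ethyl group, on the other. In partner B, C2 bears the amino group and C9 bears the hydroxyl group, with the triple bond between them. What has to change? C4-O7 breaks, C4-C9 forms and O7-C2 forms, and in the product C2 and C9 are joined by a double bond.

So how did the forecaster reason from there? The forecaster reasoned that the amino group on C2 would donate into the triple bond and make C9 the nucleophilic end. It reasoned that C9 would attack C4 with O7 as the leaving group, and that C2 would accept a lone pair from O7. What would that cost you? The forecaster argued that a saturated carbon should migrate poorly, that an ether oxygen should leave poorly, and that a four-membered array should add its own cost. The forecaster judged that all three would push the barrier up. And the bonds at the saddle point? The forecaster expected C4-O7 to be stretched but still present, and it expected C4-C9 to be still open, with its formation trailing the cleavage slightly. The forecaster concluded that both distances would lie roughly midway between the two ends, and that the transition state would be central.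

Now leave the forecast and open the calculation. One convention comes before any energy: unless something else is named, an energy here is an electronic energy at M06-2X/def2-TZVP on geometries from B3LYP-D3(BJ)/def2-SVP in the gas phase, and a barrier is counted from the complex of the two partners. How high is the climb? The calculation gives a barrier in electronic energy above the complex of the two partners at M06-2X/def2-TZVP//B3LYP-D3(BJ)/def2-SVP in the gas phase that comes to 71.6 kcal/mol. The blind forecast of 44.0 kcal/mol for the barrier in electronic energy above the complex of the two partners at M06-2X/def2-TZVP//B3LYP-D3(BJ)/def2-SVP in the gas phase came out 27.6 kcal/mol too low. Past the saddle point, the whole step carries a reaction energy of -49.0 kcal/mol in electronic energy between the minima at the two ends of the path at M06-2X/def2-TZVP//B3LYP-D3(BJ)/def2-SVP in the gas phase.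

Next, the geometry, where the reacting atoms form a ring of four atoms. What happens to the breaking bond? The optimised structures have a C4-O7 distance of 1.42 Å at the reactant end of the path and a C4-O7 distance of 1.96 Å at the transition state. The forecast of 1.95 Å for C4-O7 came out 0.01 Å too short, which counts as a hit. Now take the new carbon-carbon bond, with a C4-C9 distance of 1.50 Å at the product end of the path and a C4-C9 distance of 2.54 Å at the transition state. The forecast of 2.15 Å for C4-C9 came out 0.39 Å too short. The third bond in play shows an O7-C2 distance of 1.38 Å at the product end of the path and an O7-C2 distance of 1.44 Å at the transition state.

Which pairing of frontier orbitals has the narrower gap? The gap from the HOMO of partner B to the LUMO of partner A at B3LYP-D3(BJ)/def2-SVP, 7.2 eV, is smaller than the gap from the HOMO of partner A to the LUMO of partner B at B3LYP-D3(BJ)/def2-SVP, 7.9 eV. Does charge actually move between the partners? Before you read any charge, note the definitions: the bond orders are of Wiberg's kind, in the IAO basis and the charges are IAO charges, at B3LYP-D3(BJ)/def2-SVP. For O7 you have -0.38 e on O7 at the reactant end of the path and -0.26 e on O7 at the transition state. For C9 you have 0.02 e on C9 at the reactant end of the path and -0.13 e on C9 at the transition state. Between the molecules, partner A has given up 0.28 e of charge at the transition state, and partner B has taken up 0.28 e of charge at the transition state.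

What does the course of the path look like? The path runs in two stages through a single transition state, with no minimum between them, and along the path C4-O7 lags behind O7-C2. Now count how far each bond has come. The saddle point carries C4-C9 with a bond order of 0.36 at the transition state, O7-C2 with a bond order of 0.83 and C4-O7 with a bond order of 0.39. Put those on a common scale and you can read them directly. C4-C9 has covered 36% of the way to its product bond order, and O7-C2 has covered 85% of the way to its product bond order. Then there is the breaking bond: C4-O7 has covered 59% of the way to its product bond order. On average the three forming and breaking bonds stand at 60% of their change in bond order. The blind forecast that the transition state would be central holds: the transition state is central.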